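`COC(OC)[C:3](=[C:6]=[O:10])[C:5](C)=[O:2].CO[C:9]#[CH:1]>>COC(OC)[c:3]1[c:6](=[O:10])[cH:1][c:9](OC)[o:2][c:5]1C`

`C[C:5](=[O:2])[C:3](c1cccnc1)=[C:6]=[O:10].CO[C:9]#[CH:1]>>CO[c:9]1[o:2][c:5](C)[c:3](-c2cccnc2)[c:6](=[O:10])[cH:1]1`

The two reactions shown share their class: either one, taken from left to right as drawn, is a [4+2] cycloaddition of an alpha-oxoketene with an alkyne to a 4H-pyran-4-one.

What stays the same in both reactions is the alkyne on the left-hand side, whose C9 carries a methoxy group and whose C1 carries a hydrogen. Beside it stands an alpha-oxoketene: C3 is double-bonded to C6, C6 is double-bonded to O10, and C3 is singly bonded to C5, the carbon of an acetyl group with its carbonyl oxygen O2. The right-hand side of each reaction is one molecule, and that molecule holds a six-membered ring with one oxygen in it. The ring runs from O2 through C9, C1, C6, C3 and C5 back to O2. In both the dimethoxymethyl member and the 3-pyridyl member, the right-hand side has two bonds that the left-hand side has not: O2-C9 and C6-C1. No connection between two atoms is gone. O2-C5 drops to a single bond, and C3-C6 drops to a single bond. C5-C3 rises to a double bond. C9-C1 is drawn triple on the left-hand side and double on the right-hand side. The one group that is changed is the group on C3: a dimethoxymethyl group in the dimethoxymethyl member, a 3-pyridyl group in the 3-pyridyl member. On each side it sits directly on C3, an atom whose bonds change. C6, an end of the new C6-C1 bond, is next to C3, and O2 is joined to C3 through C5.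

Right-hand side less left-hand side, taken between the separate, relaxed molecules of the two sides: that is either member's reaction energy; the structures of reactants and products were optimised once, in the gas phase, and both media use them; reaction energies are ranked with their signs, the more negative being the lower, and not ranked at 1.0 kcal/mol or less apart; neither the kind of energy nor the level changes: each number is an electronic reaction energy at B3LYP-D3(BJ)/def2-SVP.

The dimethoxymethyl member has a reaction energy of -76.3 kcal/mol in the gas phase, the 3-pyridyl member one of -76.9 kcal/mol; the two differ by 0.6 kcal/mol: too close to call.

In a conductor-like polarizable continuum model of toluene the dimethoxymethyl member shows a reaction energy of -75.8 kcal/mol, the 3-pyridyl member one of -77.0 kcal/mol, so that the 3-pyridyl member lies 1.2 kcal/mol lower.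

The difference, the 3-pyridyl member's reaction energy less the dimethoxymethyl member's, is what a formal exchange would cost or give: the 3-pyridyl member's reaction forwards together with the dimethoxymethyl member's backwards.

As the medium changes, the dimethoxymethyl member's reaction energy shifts by +0.5 kcal/mol, the 3-pyridyl member's by -0.1 kcal/mol; the difference between the two changes by 0.6 kcal/mol, from -0.6 kcal/mol to -1.2 kcal/mol.

The count for this class covers 333 pairs built from 229 reactions: a reaction energy shifts by 0.6 kcal/mol in the median, a difference by 0.2 kcal/mol (sizes only); eight in ten differences change by 0.5 kcal/mol at most; 217 pairs can be ranked in the gas phase, and in the conductor-like model of toluene the ranking is unchanged in 207, reversed in none and lost, as too close, in 10; this pair was itself counted.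

On a further pair from this class, estimate the difference in the conductor-like model of toluene by the one in the gas phase; eight times out of ten the two lie within 0.5 kcal/mol; in 207 of the 217 ranked pairs the lower member stays the same; single reaction energies are shifted at least twice as much, 0.6 kcal/mol against 0.2 kcal/mol in the median; what is measured is the change of medium, not the error of the continuum model.

Carried over unchanged, this pair's difference would be off by 0.6 kcal/mol, outside the 0.5 kcal/mol allowed; the call is too close in the gas phase; in the conductor-like model of toluene the lower reaction energy belongs to the 3-pyridyl member.

How often such an estimate holds was counted on some computed cases of the class; for further cases it may hold less often.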